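`O=[S@@:6]1[CH2:1][CH:5]=[CH:4][CH2:2][O:7]1>>O=[S:6]=[O:7].[CH2:1]=[CH:5][CH:4]=[CH2:2]`

`O=[S@@:6]1[CH2:1][C:5](c2ccco2)=[CH:4][CH2:2][O:7]1>>O=[S:6]=[O:7].c1coc([C:5](=[CH2:1])[CH:4]=[CH2:2])c1`

Each of the two reactions drawn here, read from left to right, is a retro-hetero-Diels-Alder loss of sulfur dioxide from a sultine to a diene.

In the hydrogen member and the 2-furyl member alike, the reactant is a six-membered ring of S6, C1, C5, C4, C2 and O7, joined in that sequence. S6 carries an exocyclic oxygen and is bonded to C1 and to O7; C2 is bonded to O7 and to C4; a double bond joins C5 and C4. Two ring bonds break in each reaction: C1-S6 and C2-O7. No bond forms between atoms that are unbonded in the reactant. C1-C5 rises to a double bond, C4-C2 rises to a double bond, and C5-C4 drops to a single bond. O7-S6 rises to a double bond. S6, O7 and the exocyclic oxygen make up the sulfur dioxide, and C1, C5, C4 and C2 make up the open chain of the diene. The one group that differs stands on C5: a hydrogen in the hydrogen member, a 2-furyl group in the 2-furyl member. C5 is an end of neither breaking bond; it is bonded directly to C1, the carbon end of C1-S6. The hydrogen member yields butadiene, and the 2-furyl member yields the diene with the 2-furyl group on the inner carbon C5.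

A gap is called only where it is larger than 1.0 kcal/mol; for either member a barrier is the height above the reactant at its lowest located minimum; the numbers compared are electronic energies at B3LYP-D3(BJ)/def2-SVP; the energies in both media rest on the geometries optimised in the gas phase. The members are compared by their exo transition states, and the endo ones are left out. For the hydrogen member the barrier in the gas phase is 21.2 kcal/mol, for the 2-furyl member it is 20.8 kcal/mol; with 0.4 kcal/mol between the two, the barriers are too close to call. The hydrogen member comes to a barrier of 21.7 kcal/mol in a conductor-like polarizable continuum model of acetonitrile, the 2-furyl member to one of 20.3 kcal/mol; the 2-furyl member's is the lower by 1.4 kcal/mol. Going from the gas phase to the conductor-like model of acetonitrile, the barrier of the hydrogen member moves by +0.5 kcal/mol, that of the 2-furyl member by -0.5 kcal/mol; the 2-furyl member's barrier less the hydrogen member's makes a gap of -0.4 kcal/mol before the change and of -1.4 kcal/mol after, a move of 1.0 kcal/mol. Among 240 counted pairs that 221 reactions of the class form, the sizes of the moves have these medians: 0.5 kcal/mol for a barrier, 0.3 kcal/mol for a gap; for eight of ten gaps the move is 0.7 kcal/mol or less; the order that is called in the gas phase, in 117 pairs, stands in the conductor-like model of acetonitrile in 109, is turned round in none and is too close to call in 8; the count holds this pair too. Where a further pair of the class comes in, the gap in the conductor-like model of acetonitrile is usually found within 0.7 kcal/mol of the gap in the gas phase; a single barrier moves further, though by less than twice as much: 0.5 kcal/mol in the median against 0.3 kcal/mol; the 0.7 kcal/mol comes from the spread of the gaps' moves and holds nothing of the error of the continuum model. Here the gap moves by 1.0 kcal/mol and so lies beyond the 0.7 kcal/mol that eight of ten keep; in the gas phase the two are too close to call; in the conductor-like model of acetonitrile the 2-furyl member has the lower barrier.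

How often such an estimate holds was counted on some computed cases of the class; for further cases it may hold less often.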